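`C[c:11]1[n:2][n:5][cH:7][n:3][n:1]1.COC(=O)O[CH:9]=[CH2:10]`

Two bonds have to be made: C11-C10 and C7-C9. Every other bond that changes keeps its two atoms joined. C10-C9 drops to a single bond. In the six-membered ring of `C[c:11]1[n:2][n:5][cH:7][n:3][n:1]1`, C11-N1, C11-N2, N3-C7 and N5-C7 each drop to a single bond, while N1-N3 and N2-N5 each rise to a double bond. C11 carries the methyl group and C7 a hydrogen; C9 carries the carbonate oxygen and C10 is the methylene end of `C=COC(=O)OC`.

What has to be known before a barrier means anything? First, where the structures came from: the saddle point and the minima on both sides were optimised at B3LYP-D3(BJ)/def2-SVP, and every other level is a single point on those geometries. Three questions remain open. How high is the barrier at that level, what do the other levels give, and by how much does each differ from it?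

For what comes, energies are given in electronic energy at B3LYP-D3(BJ)/def2-SVP in the gas phase, unless something else is named, and a barrier is counted from the separated molecules. The starting figure from the calculation is a barrier of 10.6 kcal/mol in electronic energy above the separated molecules at B3LYP-D3(BJ)/def2-SVP in the gas phase. What does a second level give for this saddle point? On those geometries the calculation yields a barrier of 19.2 kcal/mol in electronic energy above the separated molecules at B3LYP/6-31G(d)//B3LYP-D3(BJ)/def2-SVP in the gas phase. And the next level in the series? Here the calculation has a barrier of 9.8 kcal/mol in electronic energy above the separated molecules at B3LYP-D3(BJ)/6-31G(d)//B3LYP-D3(BJ)/def2-SVP in the gas phase. What of another functional with another basis set? The saddle point then carries a barrier of 11.7 kcal/mol in electronic energy above the separated molecules at M06-2X/6-311+G(d,p)//B3LYP-D3(BJ)/def2-SVP in the gas phase. And one further functional on that basis set? For this one the computed figure is a barrier of 14.8 kcal/mol in electronic energy above the separated molecules at ωB97X-D/6-311+G(d,p)//B3LYP-D3(BJ)/def2-SVP in the gas phase.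

A sceptic also asks about the far end of the step: what separates `COC(=O)O[C@@H]1C[C@]2(C)N=N[C@H]1N=N2` from the two reactants? The calculation starts with a reaction energy in electronic energy between the separate, relaxed molecules of the two sides at B3LYP-D3(BJ)/def2-SVP in the gas phase that comes to -21.2 kcal/mol. Next comes a reaction energy in electronic energy between the separate, relaxed molecules of the two sides at B3LYP/6-31G(d)//B3LYP-D3(BJ)/def2-SVP in the gas phase that comes to -14.7 kcal/mol. The following level brings a reaction energy in electronic energy between the separate, relaxed molecules of the two sides at B3LYP-D3(BJ)/6-31G(d)//B3LYP-D3(BJ)/def2-SVP in the gas phase that comes to -23.2 kcal/mol. Then there is a reaction energy in electronic energy between the separate, relaxed molecules of the two sides at M06-2X/6-311+G(d,p)//B3LYP-D3(BJ)/def2-SVP in the gas phase that comes to -25.3 kcal/mol. The series closes with a reaction energy in electronic energy between the separate, relaxed molecules of the two sides at ωB97X-D/6-311+G(d,p)//B3LYP-D3(BJ)/def2-SVP in the gas phase that comes to -24.6 kcal/mol.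

Only now can the third question be put: by how much does each barrier differ from the one at the geometry's own level? Set against B3LYP-D3(BJ)/def2-SVP, B3LYP/6-31G(d)//B3LYP-D3(BJ)/def2-SVP raises the barrier, counted from the separated molecules, by 8.5 kcal/mol, both in electronic energy in the gas phase. For the next level, set against B3LYP-D3(BJ)/def2-SVP, B3LYP-D3(BJ)/6-31G(d)//B3LYP-D3(BJ)/def2-SVP moves the barrier, counted from the separated molecules, by 0.9 kcal/mol, which counts as about the same, both in electronic energy in the gas phase. And for the final level of the series, set against B3LYP-D3(BJ)/def2-SVP, ωB97X-D/6-311+G(d,p)//B3LYP-D3(BJ)/def2-SVP raises the barrier, counted from the separated molecules, by 4.1 kcal/mol, both in electronic energy in the gas phase.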